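`C#[C:3][C@@H:5](O)[CH2:9][C:4](C)=O`

Let us draw the ring in which everything happens: C3, C5, C9 and C4, four carbons. In the reactant `C#[C:3][C@@H:5](O)[CH2:9][C:4](C)=O` three of its edges are bonds as drawn. C3, the inner carbon of the ethynyl group, is attached to C5, the carbinol carbon that bears the hydroxyl group. C5 is attached to the methylene carbon C9, and C9 to C4, the carbonyl carbon of the methyl ketone. The fourth edge, between C3 and C4, is open.

Now we set the products beside it: `O[CH:5]=[CH2:9]` and `C#[C:3][C:4](C)=O`. The ethynyl group sits on the carbonyl carbon, so C4-C3 forms. C5-C3 breaks, and C9-C4 breaks. What remains of the chain is C5-C9, which rises to a double bond in the enol fragment. We have two molecules where we had one.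

What do we want to know about the four-membered saddle point? How long are the three edges that form or break? Which of them has changed by the larger share? And how high is the climb?

Bond orders (Wiberg, IAO basis) and IAO charges are ours, at B3LYP-D3(BJ)/def2-SVP on the geometries of the RGD1 data set. The saddle point and the energies are that set's own: electronic energies at B3LYP-D3/TZVP in the gas phase, each side as the set optimised it, each molecule on its own. The set assigned the saddle point to this reaction with a trained classifier, and it reports no path followed from it at a DFT level.

In the optimised ring we find 1.70 Å for C4-C3 and 2.13 Å for C5-C3 and 1.65 Å for C9-C4 at the transition state. For the alkynyl carbon between its two partners, C5-C3 stands at 73% of its change in bond order, and C4-C3 stands at 66% of its change in bond order. The other breaking edge is the one to ask about next: C9-C4 stands at 22% of its change in bond order. Set against the new bond, at the transition state, C4-C3 is further along than C9-C4. For the edge that stays, the calculation gives a C5-C9 bond order of 1.12 at the transition state. As an overall placement, the transition state is central.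

Now the energies. The calculation puts the saddle point at a barrier above the reactant that comes to 76.2 kcal/mol. The step as a whole has a 23.8 kcal/mol reaction energy. For the way back, the two fragments face a reverse barrier of 52.4 kcal/mol above the separate products.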